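`O=C(N[C@H](C#C)[CH2:9])Cn1c(c2c(ccc(c2)N2CCNCC2)cc1)=O.[CH2:4]=[CH:2]C#N`

We have one bond to make, C9-C4, in this reaction: `O=C(N[C@H](C#C)[CH2:9])Cn1c(c2c(ccc(c2)N2CCNCC2)cc1)=O.[CH2:4]=[CH:2]C#N>>N#C[CH:2][CH2:4][CH2:9][C@@H](C#C)NC(=O)Cn1c(c2c(cc1)ccc(c2)N1CCNCC1)=O`. Nothing is drawn as breaking, and C4-C2 drops to a single bond.

The drawing shows an addition of a carbon radical to an alkene bearing an acceptor group.

Let us read the neighbours of the reacting atoms. In the substrate, C9 is a methylene carbon with an unpaired electron, and it is joined to a stereocentre that carries the ethynyl group and the amide nitrogen. In the acrylonitrile, C4 is the methylene carbon of the double bond, and C2 carries a hydrogen and the cyano group. In the product, the unpaired electron sits on C2, next to the cyano group.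

That leaves us with some open questions. How close are C9 and C4 at the saddle? How far has C4-C2 stretched there? How high is the barrier, and how much energy separates the two sides?

At the saddle point we find C9-C4 measuring 2.33 Å at the saddle and a C4-C2 distance of 1.35 Å in the transition state. On either side of it we write up a C4-C2 distance of 1.33 Å at the reactant end of the path and a C4-C2 distance of 1.49 Å at the product end of the path. The new bond in the product has C9-C4 measuring 1.53 Å at the product end.

Now for the energies. One convention goes on the board: gas-phase electronic energy is meant, measured from the complex of the two partners. Behind the structures and energies stands a neural network potential named OrbMol v2. Computed for this step, the climb comes out as a barrier of 5.6 kcal/mol. The calculation closes the step with a reaction energy of -31.6 kcal/mol, from the first minimum to the last. The start is one located arrangement of the partners, in one conformer, which need not be the lowest. The potential approximates ωB97M-V in def2-TZVPD.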